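`O=[C:8]1[CH:4]=[C:3](C(F)(F)F)[C@@H:9]1c1ccncc1`

The drawing shows a four-membered ring made of four carbons. C8 carries the carbonyl oxygen and is joined to C4 and C9. C4 bears a single hydrogen and sits next to C3, which carries the trifluoromethyl group. C9 closes the ring between C3 and C8, and it carries a hydrogen and the pyridyl ring, attached through the ring carbon opposite the nitrogen. The reaction as drawn is `O=[C:8]1[CH:4]=[C:3](C(F)(F)F)[C@@H:9]1c1ccncc1>>O=[C:8]=[CH:4]/[C:3](C(F)(F)F)=[CH:9]/c1ccncc1`.

As drawn, from left to right, this step is an electrocyclic ring opening of a cyclobutenone to a vinylketene.

Setting the two sides against each other, C8-C9 breaks, C8-C4 rises to a double bond, C3-C9 rises to a double bond, and C4-C3 drops to a single bond. The oxygen stays on C8, the trifluoromethyl group stays on C3, and the pyridyl ring stays on C9.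

The forecaster thought that the carbonyl at C8 would make this opening easier than that of a plain cyclobutene. It expected the forming ketene to help the opening. The pyridyl ring on C9 should lower the barrier a little further. The forecaster judged the trifluoromethyl group on C3 to be nearly neutral. A concerted pericyclic process should put the transition state roughly midway along the path. Bond breaking and the shift of the pi system should run together, so the forecaster expected a path in a single stage.

Next comes the path itself, read from the reactant end. Energies are given in electronic energy at B3LYP-D3(BJ)/def2-SVP in the gas phase, unless something else is named, and a barrier is counted from the minimum at the reactant end of the path. By bond order is meant the Wiberg bond order in the IAO basis, by charge the IAO charge. The bond to watch is C8-C9. In the calculation, 2% into the stretch of the path in which the bonds change, the electronic energy at B3LYP-D3(BJ)/def2-SVP in the gas phase stands at 8.4 kcal/mol above the minimum at the reactant end of the path; C8-C9 is 1.67 Å long (bond order 0.83).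

Where does the transition state lie? The transition state comes at 55% of the stretch of the path in which the bonds change. And where does C8-C9 reach the midpoint of its change? C8-C9 reaches half of its change at 51% of that stretch. The blind forecast that the transition state would be central holds: judged by how far the bond changes have come, the transition state is central.

The climb to that saddle point comes out as a 19.7 kcal/mol barrier in electronic energy above the minimum at the reactant end of the path at B3LYP-D3(BJ)/def2-SVP in the gas phase. Beside it stands a 24.5 kcal/mol barrier in electronic energy above the minimum at the reactant end of the path at ωB97M-V/def2-TZVP//B3LYP-D3(BJ)/def2-SVP in the gas phase. On the height of the climb, the blind forecast of 26.0 kcal/mol for the barrier in electronic energy above the minimum at the reactant end of the path at B3LYP-D3(BJ)/def2-SVP in the gas phase came out 6.3 kcal/mol too high. As for the shape of the path, the blind forecast that the path would run in one stage holds: the path has a single stage.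

Then C8-C9 comes up once more. 100% into the stretch of the path in which the bonds change, the electronic energy at B3LYP-D3(BJ)/def2-SVP in the gas phase stands at 8.7 kcal/mol above the minimum at the reactant end of the path; C8-C9 is 2.49 Å long (bond order 0.10).

The point at 100% of that stretch is not the path's end: its energy stands 14.3 kcal/mol above the minimum at the product end of the path. The step has a -5.6 kcal/mol reaction energy in electronic energy between the minima at the two ends of the path at B3LYP-D3(BJ)/def2-SVP in the gas phase.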